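`[CH:4]#[N+:9][CH2-:2].C[C:1](C=O)=[CH2:7]`

What can be read off the structures as drawn? In both members `[CH:4]#[N+:9][CH2-:2]` adds across a carbon-carbon double bond, with C2 bonding to C1 and C4 bonding to C7. C7 is the terminal methylene carbon, and C1 is the alkene carbon that carries two groups. One of those groups is a methyl group in both members. The other is the one change: a formyl group in `[CH2:7]=[C:1](C)C=O`, a methylthio group in `[CH2:7]=[C:1](C)SC`. The changed group sits directly on C1, an atom that takes up one of the two new bonds. The ring that closes is five-membered, as `C[C@@]1(C=O)CC=NC1` and `CS[C@]1(C)CC=NC1` show.

What should a change at that carbon do to the barrier? The forecaster reasoned that the formyl group would pull down the empty orbital of the alkene. It thought the double bond would become an electron-poor partner for a nucleophilic dipole. The forecaster expected the opposite from the methylthio group, with sulfur donating its lone pair into the double bond. The forecaster concluded that the formyl member would have the lower barrier, and it also guessed the size of the gap.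

How high are the two barriers? The level is ωB97M-V/def2-TZVP//B3LYP-D3(BJ)/def2-SVP in the gas phase and the energies are given in electronic energy, unless something else is named; a barrier is counted from the separated molecules. The blind forecast that the formyl member would have the lower barrier holds: the barrier in electronic energy above the separated molecules at ωB97M-V/def2-TZVP//B3LYP-D3(BJ)/def2-SVP in the gas phase for the formyl member, 2.7 kcal/mol, is lower than that for the methylthio member, 8.2 kcal/mol. On the size of the difference, the blind forecast of 5.0 kcal/mol for the gap by which the formyl member would lie below the other, both barriers taken in electronic energy above the separated molecules at ωB97M-V/def2-TZVP//B3LYP-D3(BJ)/def2-SVP in the gas phase, came out 0.5 kcal/mol too small, which counts as a hit. In the calculation, the barrier in electronic energy above the separated molecules at ωB97M-V/def2-TZVP//B3LYP-D3(BJ)/def2-SVP in the gas phase of the methylthio member lies 5.5 kcal/mol above that of the formyl member.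

What has to be known next is what the two transition states look like. By bond order is meant the Wiberg bond order in the IAO basis, by charge the IAO charge, at B3LYP-D3(BJ)/def2-SVP. Where on the path do they lie? The transition state is early in both members. Do the two forming bonds, C2-C1 and C4-C7, differ in how far they have come, and do the charges on the atoms of the dipole differ? The two members are about the same in the mean share of their change in bond order that the two forming bonds have made, the charge on C4 and the charge on C2, all at the transition state. How evenly do those two bonds change? The synchronicity at the transition state of the formyl member, 0.70, is smaller than that at the transition state of the methylthio member, 0.91. In the member with sulfur, which forming bond has come further? C4-C7 and C2-C1 are about equally far along at the transition state of the methylthio member.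

C1 carries the changed group. What charge does it have? The charge on C1 at the transition state of the formyl member, -0.07 e, is more positive than that at the transition state of the methylthio member, -0.13 e. At the other alkene carbon, the charge on C7 at the transition state of the formyl member, -0.25 e, is more positive than that at the transition state of the methylthio member, -0.28 e.

Where does the step end? The reaction energy in electronic energy between the separate, relaxed molecules of the two sides at ωB97M-V/def2-TZVP//B3LYP-D3(BJ)/def2-SVP in the gas phase for the methylthio member, -74.8 kcal/mol, is lower than that for the formyl member, -72.7 kcal/mol.

One check remains: what does the method that supplied the geometries say on its own? The barrier in electronic energy above the separated molecules at B3LYP-D3(BJ)/def2-SVP in the gas phase for the formyl member, -0.7 kcal/mol, is lower than that for the methylthio member, 5.2 kcal/mol.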